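What can be said about this barrier before anything is computed for this molecule? Start with the drawings. One partner is the small species `[CH-:2]=[NH2+:8]`, a carbon bearing a formal negative charge next to a nitrogen bearing a formal positive one. The other is `CO/C(C)=[CH:1]/N`, a carbon-carbon double bond with a methoxy and a methyl group at one end and an amino group plus H1 on C1 at the other end. The product is `CO/C(C)=[C:1](/N)[CH2:2][NH2:8]`. Comparing the two sides, the small carbon C2 has slipped in between C1 and its hydrogen. C2-C1 forms, C2-H1 forms, and C1-H1 breaks. C1, C2 and H1 are the three atoms that make a ring at the transition state, and N8 hangs on C2 outside that ring. The double bond of the larger partner is drawn the same on both sides, with the same groups on it except that an aminomethyl group replaces H1.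

That much comes from the structures alone. The next resource is a set of related reactions.

The members of the class share this much: C2-H1 and C2-C1 form, C1-H1 breaks, and C2-N8 changes its bond order, from two reactant molecules, in the RGD1 data set, computed anew at B3LYP-D3(BJ)/def2-SVP. Nothing else is shared by rule. The numbers of the class are counted over 36 of the reactions of this class from the RGD1 data set that we have computed anew, each with a path of our own that joins its two ends.

How stretched are the three changing bonds at such saddle points? For the two forming bonds the set shows a 90th-percentile C2-H1 length of 1.24 Å at the transition states of the class and a 90th-percentile C2-C1 length of 2.43 Å. For the breaking bond it shows a 10th-percentile C1-H1 length of 1.36 Å.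

What do these related reactions predict for our own case? For the new bond to hydrogen, the class card's estimate of 1.22 Å for C2-H1 at the transition state, made without this reaction, came out 0.01 Å too long. For the carbon-carbon contact, the class card's estimate of 2.30 Å for C2-C1 at the transition state, made without this reaction, came out 0.03 Å too long. For the bond being given up, the class card's estimate of 1.45 Å for C1-H1 at the transition state, made without this reaction, came out exactly right. The optimised saddle point itself has lengths of 1.21 Å for C2-H1 and 2.27 Å for C2-C1 and 1.45 Å for C1-H1 at the transition state.

Lengths say where the atoms are; how far has the bonding itself moved? On that point, bond orders are Wiberg bond orders in the IAO basis, at B3LYP-D3(BJ)/def2-SVP. Between the two bonds to the hydrogen, C1-H1 and C2-H1 are about equally far along at the transition state. Against the carbon-carbon bond, at the transition state, C2-H1 is further along than C2-C1. Along the path as a whole, the saddle point is central.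

Now the energies, and a word on bookkeeping is needed: what follows is electronic energy at ωB97M-V/def2-TZVP on geometries from B3LYP-D3(BJ)/def2-SVP in the gas phase wherever nothing else is named, with each barrier counted from the complex of the two partners. The anchor is a median barrier of the class of 29.7 kcal/mol in electronic energy above the complex of the two partners. How wide is the spread around it? At one end stands a 10th-percentile barrier of the class of 23.3 kcal/mol. At the other end stands a 90th-percentile barrier of the class of 39.7 kcal/mol.

How did the transfer to our molecule turn out? In the end, the class card's estimate of 29.7 kcal/mol for the barrier in electronic energy above the complex of the two partners at ωB97M-V/def2-TZVP//B3LYP-D3(BJ)/def2-SVP in the gas phase, made without this reaction, came out 3.9 kcal/mol too low. How reliable is this way of estimating across the set? The test of leaving members out yields a mean absolute error of 5.3 kcal/mol for the card's own estimate of the barrier in electronic energy (the median of the other members), each member left out in turn.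

Finally the numbers belonging to this reaction alone. For the insertion of C2 the calculation finds a barrier of 33.6 kcal/mol in electronic energy above the complex of the two partners at ωB97M-V/def2-TZVP//B3LYP-D3(BJ)/def2-SVP in the gas phase. From end to end the path has a reaction energy of -50.5 kcal/mol in electronic energy between the minima at the two ends of the path at ωB97M-V/def2-TZVP//B3LYP-D3(BJ)/def2-SVP in the gas phase.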